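`FC(F)(F)[C@H:3]([CH2:8][CH:2]=[CH2:5])[CH:1]=[CH2:9]>>FC(F)(F)/[CH:3]=[CH:1]\[CH2:9][CH2:5][CH:2]=[CH2:8]`

`CC(C)[C@@H:3]([CH2:8][CH:2]=[CH2:5])[CH:1]=[CH2:9]>>CC(C)/[CH:3]=[CH:1]\[CH2:9][CH2:5][CH:2]=[CH2:8]`

The pair shown is made of two reactions of a single class: from left to right as drawn, a Cope rearrangement each time.

One group separates the two structures: where the trifluoromethyl member has a trifluoromethyl group on C3, the isopropyl member has an isopropyl group. In each member the left-hand side is one open-chain diene. Its C3 carries that group, a vinyl unit bonded through C1 with C9 at its terminus, and an allyl unit bonded through C8, whose double bond joins C2 to C5. The right-hand side is again one open-chain diene, in which C3, C1, C9, C5, C2 and C8 stand in that sequence along a single chain. The bond changes are identical in both members. C5-C9 forms, a bond that the left-hand side lacks. C8-C3 breaks. C3-C1 rises to a double bond, C2-C8 rises to a double bond, C5-C2 drops to a single bond and C1-C9 drops to a single bond. The varied group stands directly on C3, an atom whose bonds change, on both sides: on the left-hand side it is bonded to the carbon that holds C8, and on the right-hand side to a carbon at one end of the double bond to C1.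

Reaction energies are ranked with their signs, the more negative being the lower, and not ranked at 1.0 kcal/mol or less apart; a reaction energy is, for both members, the difference between the reactant and the product, each at its lowest located minimum, left-hand side subtracted from right-hand side; only the kind of energy changes; level and medium stay B3LYP-D3(BJ)/def2-SVP and the gas phase; reactants and products keep the structures optimised at B3LYP-D3(BJ)/def2-SVP, where their harmonic frequencies are computed as well; the zero-point-corrected energy of a molecule is its electronic energy together with what its harmonic vibrations hold at absolute zero.

The reaction energies in electronic energy are 1.6 kcal/mol (the trifluoromethyl member) and -2.3 kcal/mol (the isopropyl member); the two differ by 3.9 kcal/mol, with the isopropyl member the lower.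

Taken in the zero-point-corrected energy, the reaction energy is 1.8 kcal/mol in the trifluoromethyl member's case and -2.1 kcal/mol in the isopropyl member's, so that the isopropyl member lies 3.9 kcal/mol lower.

Subtracting the trifluoromethyl member's reaction energy from the isopropyl member's gives the energy of a formal exchange: the isopropyl member's reaction forwards, the trifluoromethyl member's backwards.

On going from electronic energy to the zero-point-corrected energy the reaction energy of the trifluoromethyl member shifts by +0.2 kcal/mol, the one of the isopropyl member by +0.2 kcal/mol; the difference is -3.9 kcal/mol both times: unchanged to the tenth.

For 218 pairs from 172 reactions of the class, one reaction energy shifts by 0.4 kcal/mol and a pair's difference by 0.2 kcal/mol (median sizes); in eight pairs out of ten the difference changes by 0.4 kcal/mol at most; a lower member is named in electronic energy in 157 pairs; in the zero-point-corrected energy that member stays lower in 149, gives way in none, and the call is too close in 8; that count includes this pair.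

In the case of one more pair from this class, the difference in electronic energy serves as the estimate in the zero-point-corrected energy, to within 0.4 kcal/mol eight times out of ten; the lower member stays the lower in 149 of 157 pairs that can be ranked; one reaction energy alone shifts by 0.4 kcal/mol in the median, at least double the 0.2 kcal/mol of a difference; the counts compare one setting with the other and give no verdict on the harmonic treatment.

In this pair the difference is the same to the tenth at both settings, within the rule's 0.4 kcal/mol; and the isopropyl member keeps the lower reaction energy from electronic energy to the zero-point-corrected energy.

How often such an estimate holds was counted on some computed cases of the class; for further cases it may hold less often.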